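Start with the groups in `N#Cc1ccc([N:6]=[N+:4]=[N-:8])cc1.COC(=O)C[C:9]#[CH:3]>>COC(=O)C[c:9]1[n:8][n:4][n:6](-c2ccc(C#N)cc2)[cH:3]1`. N6, the azide nitrogen at the ring end, sits on a benzene ring that carries a cyano group para to it. C9 of the alkyne carries a methylene group, and that methylene leads on to a methyl ester. C3, the other alkyne carbon, bears a hydrogen and nothing else. N8 is the far end of the azide and bears no group at all. Across the arrow, N6-C3 is a new bond and N8-C9 is a new bond. The drawn product holds a five-membered ring of three nitrogens and two carbons.

The step drawn here, read from left to right, is a 1,3-dipolar cycloaddition of an azide to an alkyne.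

From these structures one would expect the cyano group to draw electron density from the azide and make it a somewhat better partner. The forecaster judged the alkyne to be close to a plain terminal alkyne. The forecaster reasoned that neither partner would be polarised enough to collapse the barrier. It expected a real cost for bending the azide and the alkyne out of shape. The forecaster expected a strongly exothermic reaction, with two pi bonds traded for two sigma bonds and a stable ring made.

Now to the calculation. The level is ωB97M-V/def2-TZVP//B3LYP-D3(BJ)/def2-SVP in the gas phase, the energies are given in electronic energy and a barrier is counted from the separated molecules, unless something else is named. The saddle point stands at a 19.6 kcal/mol barrier at ωB97M-V/def2-TZVP//B3LYP-D3(BJ)/def2-SVP in the gas phase, in electronic energy, above the separated molecules. On that climb, the blind forecast of 22.0 kcal/mol for the barrier in electronic energy above the separated molecules at ωB97M-V/def2-TZVP//B3LYP-D3(BJ)/def2-SVP in the gas phase proved 2.4 kcal/mol too high.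

The same saddle point can be quoted in other kinds of energy. Zero-point energy is the vibrational energy that a molecule keeps even at absolute zero. With that term included, the figure is a 20.3 kcal/mol barrier at ωB97M-V/def2-TZVP//B3LYP-D3(BJ)/def2-SVP in the gas phase, in electronic energy with zero-point energy, above the separated molecules. Enthalpy brings a 20.0 kcal/mol barrier at ωB97M-V/def2-TZVP//B3LYP-D3(BJ)/def2-SVP in the gas phase, in enthalpy, above the separated molecules. Free energy brings a 32.0 kcal/mol barrier at ωB97M-V/def2-TZVP//B3LYP-D3(BJ)/def2-SVP in the gas phase, in free energy (harmonic, 1 atm), above the separated molecules. The treatment of low modes gives a 33.8 kcal/mol barrier at ωB97M-V/def2-TZVP//B3LYP-D3(BJ)/def2-SVP in the gas phase, in free energy (low modes after Grimme, 1 atm), above the separated molecules. A change of standard state gives a 30.1 kcal/mol barrier at ωB97M-V/def2-TZVP//B3LYP-D3(BJ)/def2-SVP in the gas phase, in free energy (harmonic, 1 M), above the separated molecules. Both treatments at once arrive at a 31.9 kcal/mol barrier at ωB97M-V/def2-TZVP//B3LYP-D3(BJ)/def2-SVP in the gas phase, in free energy (low modes after Grimme, 1 M), above the separated molecules.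

Every figure so far starts from the separated molecules. The two molecules can also sit as a complex, and that minimum is another place to start. From there the calculation has a 25.3 kcal/mol barrier at ωB97M-V/def2-TZVP//B3LYP-D3(BJ)/def2-SVP in the gas phase, in electronic energy, above the complex of the two partners. The same complex also gives a 26.8 kcal/mol barrier at ωB97M-V/def2-TZVP//B3LYP-D3(BJ)/def2-SVP in the gas phase, in free energy (harmonic, 1 atm), above the complex of the two partners. Counted from the complex of the two partners the barrier in electronic energy at B3LYP-D3(BJ)/def2-SVP in the gas phase is 8.4 kcal/mol higher than counted from the separated molecules. One caution: in a basis of this size each partner borrows the other's basis functions once the two are close, which lowers the complex and the transition state by a few kcal/mol against the separated molecules (basis-set superposition).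

Now to where the step leads. The calculation reaches a -74.2 kcal/mol reaction energy at ωB97M-V/def2-TZVP//B3LYP-D3(BJ)/def2-SVP in the gas phase, in electronic energy, between the separate, relaxed molecules of the two sides. The blind forecast of -66.0 kcal/mol for the reaction energy in electronic energy between the separate, relaxed molecules of the two sides at ωB97M-V/def2-TZVP//B3LYP-D3(BJ)/def2-SVP in the gas phase proved 8.2 kcal/mol too high. The path has a -66.3 kcal/mol reaction energy at ωB97M-V/def2-TZVP//B3LYP-D3(BJ)/def2-SVP in the gas phase, in electronic energy, between the minima at the two ends of the path. The same path also shows a -63.5 kcal/mol reaction energy at B3LYP-D3(BJ)/def2-SVP in the gas phase, in electronic energy, between the minima at the two ends of the path.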